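Problem. A secondary amine with an ethyl and an isopropyl group on nitrogen gives up methane from its ethyl arm: `CC(C)[NH:4][CH2:2][CH3:6]>>[H]/[C-:2]=[NH+:4]/C(C)C.[CH4:6]`. How high is the barrier above the reactant, and how long are C6-H2, C2-H2 and C2-C6 at the transition state? Bond orders (Wiberg, IAO basis) and IAO charges are ours, at B3LYP-D3(BJ)/def2-SVP on the geometries of the RGD1 data set. The saddle point and the energies are that set's own: electronic energies at B3LYP-D3/TZVP in the gas phase, each side as the set optimised it, each molecule on its own. The set assigned the saddle point to this reaction with a trained classifier, and it reports no path followed from it at a DFT level.

Solution. Read the drawn structures to begin with. In the reactant, C2 carries H2, the methyl carbon C6 and the nitrogen N4. In the products, the former H2 sits on C6 as part of methane, and C2 keeps one hydrogen and N4, drawn with a formal negative charge on carbon and a formal positive charge on nitrogen. So C2-C6 breaks, C2-H2 breaks, and C6-H2 forms. The three reacting atoms C2, C6 and H2 make a ring of three atoms at the transition state.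

How costly should that be? The forecaster reasoned that two strong bonds to C2 must both be largely given up before methane gets its new bond. It thought that the hydrogen would have to shift between two carbons at an acute angle, and that this would add to the cost. The forecaster argued that the lone pair on nitrogen would help the depleted carbon, so that the barrier should come out somewhat under the carbon-carbon bond strength. For the geometry it expected the carbon-carbon bond to be stretched beyond a normal single bond, and it expected the breaking bond to hydrogen to be elongated but partly intact.

For the climb, the calculation gives a barrier above the reactant that comes to 73.7 kcal/mol. On that energy: the blind forecast of 82.0 kcal/mol for the barrier was 8.3 kcal/mol too high. The products stand at a reaction energy of 49.1 kcal/mol. For the way back there is a 24.6 kcal/mol reverse barrier above the separate products.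

Now the triangle itself. The optimised saddle point has lengths of 1.53 Å for C6-H2 and 1.18 Å for C2-H2 and 2.35 Å for C2-C6 at the transition state. The forecast of 1.40 Å for C2-H2 was 0.22 Å too long. As for the bond between the two carbons, the forecast of 2.15 Å for C2-C6 was 0.20 Å too short. How far has each bond changed there? In bond-order terms, C2-C6 has made 46% of its change in bond order, and C2-H2 has made 27% of its change in bond order.

In short: a barrier of 73.7 kcal/mol above the reactant at B3LYP-D3/TZVP; C6-H2 at 1.53 Å and C2-H2 at 1.18 Å and C2-C6 at 2.35 Å at the transition state.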